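Student: How close can somebody come to this transition state with nothing but the drawn structures to go on?

Let us begin with what the forecaster could see. It had the two reactants, the product, the list of bonds that change, and the level and medium at which an answer was wanted. It had no energy, no distance and no bond order from the calculation. As for names, partner A is `[OH:5][CH:7]1[O:3]N1O`, which bears H5, O3, O5 and C7, and partner B is `[CH2:6]=[C:9](C)C`, which bears C6 and C9.

The drawing itself tells a good deal. Partner A is a ring of three atoms: C7, O3 and a nitrogen that bears a hydroxyl group. C7 carries a second hydroxyl group, made of O5 and H5. Partner B is an alkene with two methyl groups on C9 and a methylene end at C6. In the step, C6-H5 forms and C9-O3 forms, while O5-H5 breaks and C7-O3 breaks. C7-O5 rises to a double bond, and C9-C6 drops to a single bond. The six reacting atoms H5, O5, C7, O3, C9 and C6 close a ring at the transition state.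

Now the reasoning from these structures alone. The forecaster reasoned that opening the small ring and making a carbonyl group should release a great deal of energy. It thought that breaking a carbon-oxygen bond and an oxygen-hydrogen bond in one event would still be costly, and that putting a hydrogen on carbon should be costly as well. From these two considerations the forecaster inferred its value for the barrier. The forecaster argued that the energy release should show in the breaking bonds. It expected C7-O3 to be considerably stretched at the transition state. It expected O5-H5 to be only moderately lengthened, with H5 expected to sit closer to O5 than to C6. As a whole, the forecaster judged that the transition state would be central, with the partly broken ring bond expected to balance the partly formed new bonds.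

Then the calculation, geometry to begin with. The saddle point shows lengths of 1.24 Å for C6-H5 and 2.18 Å for C9-O3 and 1.43 Å for O5-H5 and 1.58 Å for C7-O3 at the transition state. The guess that H5 would sit closer to O5 than to C6 does not hold. For scale, the starting minimum has an O5-H5 distance of 0.98 Å at the reactant end of the path and a C7-O3 distance of 1.39 Å. To speak of how far each bond has come we need a convention: the bond orders are of Wiberg's kind, in the IAO basis and the charges are IAO charges, at B3LYP-D3(BJ)/def2-SVP. Among the breaking bonds, the bond order of O5-H5 at the transition state, 0.27, is smaller than that of C7-O3, 0.63. Among the forming bonds, the bond order of C9-O3 at the transition state, 0.24, is smaller than that of C6-H5, 0.57. On the whole, the four forming and breaking bonds have made 46% of their change in bond order on average at the transition state. The calculation also finds that the path has a single stage.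

Energies need a convention too: unless something else is named, an energy here is an electronic energy at ωB97M-V/def2-TZVP on geometries from B3LYP-D3(BJ)/def2-SVP in the gas phase, and a barrier is counted from the complex of the two partners. The calculation gives a 41.4 kcal/mol barrier in electronic energy above the complex of the two partners at ωB97M-V/def2-TZVP//B3LYP-D3(BJ)/def2-SVP in the gas phase. Beyond the saddle point it gives a reaction energy of -25.7 kcal/mol in electronic energy between the minima at the two ends of the path at ωB97M-V/def2-TZVP//B3LYP-D3(BJ)/def2-SVP in the gas phase. The functional matters here: on this one geometry the barrier in electronic energy above the complex of the two partners in the gas phase comes to 36.8 kcal/mol at B3LYP-D3(BJ)/def2-SVP, 44.6 kcal/mol at M06-2X/def2-TZVP and 41.4 kcal/mol at ωB97M-V/def2-TZVP.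

What remains is to go through the items one at a time. On the hydroxyl bond: the blind forecast of 1.20 Å for O5-H5 at the transition state came out 0.23 Å too short. On the ring bond: the forecast of 1.95 Å for C7-O3 came out 0.37 Å too long. On the position of the saddle point along the path: the blind forecast that the transition state would be central holds: this is a central transition state. On the height of the barrier: the blind forecast of 32.0 kcal/mol for the barrier in electronic energy above the complex of the two partners at ωB97M-V/def2-TZVP//B3LYP-D3(BJ)/def2-SVP in the gas phase came out 9.4 kcal/mol too low.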